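The bonds to be made and broken are read off the reaction `C[CH:5]([C:1](=O)O)[C:6](C)(N)[CH3:8]>>C/[CH:5]=[C:6](/C)N.O=[C:1](O)[CH3:8]`: C8-C1 forms, C6-C8 breaks, C5-C1 breaks, and C6-C5 rises to a double bond. A class means here the same pattern of bonds that form, break or change their order, between the same elements; its members are steps of two public data sets, computed anew. The reactant `C[CH:5]([C:1](=O)O)[C:6](C)([CH3:8])N` is an open-chain beta-amino acid. Its carboxyl carbon C1 bears a doubly bonded oxygen and a hydroxyl group, and its one carbon neighbour is C5. C5 bears a hydrogen and a methyl group and is bonded to both C1 and C6. C6 carries no hydrogen: beyond C5 it bears the amino group, the methyl carbon C8 and another methyl group. C8 is bonded to three hydrogens and to C6. Of the two methyl groups on C6, C8 alone is among the reacting atoms; the other one stays on C6 as drawn, and the amino group stays there too. The hydrogen and the methyl group on C5 stay on C5, and both oxygens stay on C1. No hydrogen changes its partner in the drawn reaction, and the four reacting atoms are all carbon. At the saddle point C5, C6, C8 and C1 form a ring of four atoms. One molecule gives two. One product is the enamine `C/[CH:5]=[C:6](/C)N`, whose new double bond joins C5, now bearing a hydrogen and a methyl group, to C6, now bearing the amino group and one methyl group. The other is acetic acid, `[CH3:8][C:1](=O)O`, in which C1 bears the methyl carbon C8 in place of C5. Geometries from B3LYP-D3(BJ)/def2-SVP; on them electronic energies in the gas phase, barriers from the minimum at the reactant end of the path. At M06-2X/def2-TZVP this step's barrier is 79.5 kcal/mol, at ωB97M-V/def2-TZVP 79.4 kcal/mol: a move by -0.1 kcal/mol. Among the 413 steps of its class computed alike the median move is +0.6 kcal/mol; between -0.9 kcal/mol and +1.7 kcal/mol lie eight of ten: this step lies inside that span. Add the class's median to a barrier at M06-2X/def2-TZVP: in eight of ten or more of these steps the sum lay within 1.5 kcal/mol of the barrier at ωB97M-V/def2-TZVP; on a next step of the class allow for as much. For this step too the sum came within the allowance: 80.1 kcal/mol, 0.7 kcal/mol from its barrier at ωB97M-V/def2-TZVP; with nothing added the two barriers lie 0.1 kcal/mol apart; this step is itself among the 413 steps counted.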